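What bonds change in the ring closure `C/[C:2]([CH:9]=[CH2:1])=[CH:5]\COC/[CH:3]=[CH:7]/C(F)(F)F>>C[C:2]1=[CH:9][CH2:1][C@@H:7](C(F)(F)F)[C@@H:3]2COC[C@H:5]12`, and how high is the barrier of this step?

Two bonds have to be made: C1-C7 forms, and C5-C3 forms. No bond has to break outright. C1-C9 drops to a single bond, C2-C5 drops to a single bond, C7-C3 drops to a single bond, and C9-C2 rises to a double bond.

The reactant `[CH2:1]=[CH:9]/[C:2](C)=[CH:5]/COC/[CH:3]=[CH:7]/C(F)(F)F` is an open chain. Its atoms C1, C9, C2 and C5 make up the diene, with one double bond between C1 and C9 and another between C2 and C5, and C2 carries a methyl group. C3 and C7 are the two carbons of the third double bond, the dienophile, and C7 carries the trifluoromethyl group. A tether of three atoms links C5 to C3: a methylene group, the ether oxygen and a second methylene group. Diene and dienophile belong to one molecule, so this is an intramolecular Diels-Alder reaction. Each end of the diene meets one end of the dienophile: C1 meets C7, and C5 meets C3.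

The product `C[C:2]1=[CH:9][CH2:1][C@@H:7](C(F)(F)F)[C@@H:3]2COC[C@H:5]12` has two rings. C1, C9, C2, C5, C3 and C7 make up a six-membered carbocycle, and its one double bond lies between C9 and C2. C5, C3, the two methylene carbons and the oxygen make up a five-membered ring. C5, C3 and C7 are stereocentres in the product. The calculation finds a cis transition state, and C1-C7 and C5-C3 form in the same step.

Energies are electronic, at B3LYP-D3(BJ)/def2-SVP; the barrier is counted from the minimum at the reactant end of the path; each number in a solvent rests on single points at the gas-phase geometries and is set against the gas phase; 0.5 kcal/mol or less counts as about the same. The calculation gives this step a barrier of 15.6 kcal/mol in the gas phase. With the conductor-like model, acetonitrile lowers the barrier by 0.3 kcal/mol; toluene lowers it by 0.1 kcal/mol: both count as about the same as in the gas phase. With SMD, acetonitrile lowers the barrier by 0.4 kcal/mol; toluene lowers it by 0.2 kcal/mol: both count as about the same as in the gas phase. For each solvent the two continuum models, the conductor-like one and SMD, give barriers within 0.5 kcal/mol of each other. Charges are IAO charges. The labelled atoms as drawn are the four diene carbons C1, C9, C2 and C5 and the two dienophile carbons C3 and C7: C1-C7 forms, C5-C3 forms, C1-C9 drops to a single bond, C2-C5 drops to a single bond, C7-C3 drops to a single bond, and C9-C2 rises to a double bond. Signs aside, the labelled atoms bear about as much charge at the transition state as at the reactant end of the path. Take 100 steps computed alike whose labelled atoms bear about as much charge, signs aside, at the transition state: acetonitrile in the conductor-like model lowers the barrier in 46 of them, leaves it about the same in 36 and raises it in 18; this step is among the 36 with about the same barrier; in SMD acetonitrile leaves this step's barrier about the same.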